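`COC(=O)[N:5]=[N+:9]=[N-:3].O=C[CH:4]=[CH2:6]`

Start with what you can read off the drawing. N5 carries a carbonyl group with a methoxy group on it. N9, in the middle of the three nitrogens, bears the formal plus charge, and N3, at the far end of the chain, bears the formal minus charge. In the other molecule, C4 carries the aldehyde group and C6 is the methylene end of the carbon-carbon double bond. Here is the reaction as drawn: `COC(=O)[N:5]=[N+:9]=[N-:3].O=C[CH:4]=[CH2:6]>>COC(=O)[N:5]1[N:9]=[N:3][C@@H:4](C=O)[CH2:6]1`.

As drawn, from left to right, this step is a 1,3-dipolar cycloaddition of an azide to an alkene.

So what has to change? Two bonds form, N5-C6 and N3-C4. That joins the nitrogen with the carbonyl group to the methylene end, and the terminal nitrogen to the carbon with the aldehyde group, so a ring of five atoms closes: N5, N9, N3, C4, C6. C6-C4 drops to a single bond, and so does N5-N9. Now look at the product as drawn. The ring holds a double bond between N9 and N3, C4 still carries the aldehyde group, N5 still carries its carbonyl group, and no atom has a formal charge.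

You need two conventions for the walk along the path. Note that unless something else is named, an energy here is an electronic energy at B3LYP-D3(BJ)/def2-SVP in the gas phase, and a barrier is counted from the complex of the two partners. Note as well that by bond order is meant the Wiberg bond order in the IAO basis, by charge the IAO charge.

Keep your eye on the two new bonds, N5-C6 and N3-C4. At 26% of the stretch of the path in which the bonds change the electronic energy at B3LYP-D3(BJ)/def2-SVP in the gas phase is 14.1 kcal/mol above the complex of the two partners, with N5-C6 at 2.25 Å (bond order 0.17), N3-C4 at 2.54 Å (0.11).

Where does the transition state lie? The transition state lies at 46% of the stretch of the path in which the bonds change.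

And where does it stand when you judge it by the two forming bonds? Early or late is judged here by the bond orders: on average the two forming bonds have come 34% of their way at the transition state (early under 40%, late over 60%), which makes it early; the place on the way, in per cent of the stretch, is a second measure.

How high is the climb? The calculation gives a barrier of 16.9 kcal/mol in electronic energy above the complex of the two partners at B3LYP-D3(BJ)/def2-SVP in the gas phase. Beside it stands a barrier of 21.4 kcal/mol in electronic energy above the complex of the two partners at ωB97M-V/def2-TZVP//B3LYP-D3(BJ)/def2-SVP in the gas phase.

The path has a single stage. The transition state is s-cis: the oxygen of the carbonyl group on C4 lies on the same side of its bond to C4 as the double bond C6-C4.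

Now go past the transition state and look again at N5-C6 and N3-C4. At 74% of the stretch of the path in which the bonds change the electronic energy at B3LYP-D3(BJ)/def2-SVP in the gas phase is 5.2 kcal/mol above the complex of the two partners, with N5-C6 at 1.70 Å (bond order 0.77), N3-C4 at 1.98 Å (0.63).

The path goes on beyond the point at 74% of that stretch: the energy there is still 24.5 kcal/mol above the minimum at the product end of the path. For the whole step the calculation finds a reaction energy in electronic energy between the minima at the two ends of the path at B3LYP-D3(BJ)/def2-SVP in the gas phase that comes to -19.3 kcal/mol.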